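We begin at the iridium, with the groups that sit on it, and we put the step on the board: `CO[C@H](Cc1ccccc1)C[C:6](Cc1ccccc1)=[O:5].[IrH+:7]<-1<-2<-3<-4<-5(<-[c]6(C)[c]1([c]2(C)[c-]4(C)[c]36C)C)[N:1](S(=O)(=O)C)CC[NH2:3]5>>CO[C@H](Cc1ccccc1)C[C@H:6](Cc1ccccc1)[OH:5].[Ir+:7]<-1<-2<-3<-45([NH:3]CC[N:1]5S(=O)(C)=O)<-[c]5([c]1([c-]4(C)[c]2([c]35C)C)C)C`. At the start Ir7 holds pentamethylcyclopentadienyl and a mesylated ethylenediamine. N1 and N3 both sit on Ir7, with H3 on N3 and H7 on Ir7. Arrows mark ligand atoms that lend electrons to the metal, and arrows from neighbouring carbons stand for one side-on hold. The charges drawn on the metal and on its ring cancel, and the complex is neutral. The partner is a ketone, O5 on C6, with a benzyl group on one flank and on the other a chain carrying a methoxy group and a second benzyl group. At the start and at the end the two molecules form a single complex. What happens here is the reduction of a carbonyl group by an iridium hydride and the amine bound beside it. As drawn, C6-H7 and O5-H3 form while Ir7-H7 and N3-H3 break. In the final form Ir7 keeps its ring and both nitrogens, and the drawing gives C6 a defined configuration. The origin of energies and coordinates is a neural network potential, OrbMol v2. Now we ask what this step costs, and where do H7 and H3 stand at the top of the barrier?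

The forecaster saw the structures, the type of step, the method and a remark on the start, and no number. The forecaster judged H7 quite hydridic, the ring on iridium donating strongly, and reasoned that the mesyl group on N1 made the proton H3 on N3 more acidic. It expected a concerted delivery from outside the coordination sphere of the metal, through a cyclic array of atoms, with the ketone staying off iridium. It judged C6 a modestly electrophilic, somewhat crowded dialkyl carbonyl carbon, helped a little by the pull of the methoxy group. It reasoned that O5, already held by H3 in the starting form, paid little for positioning, and it expected a modest barrier. It expected an asynchronous saddle point, with hydride transfer to C6 well advanced, the proton largely still on N3, and Ir7-H7 stretched only moderately. It judged the new bonds to carbon and oxygen offset by the loss of the carbonyl pi bond and the metal hydride, with the amido N3 and the sulfonamide only partly rescuing the metal, and it expected a roughly thermoneutral, slightly uphill step.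

The remaining steps of the cycle were left out. We take H7 first, the atom leaving Ir7 for C6. Ir7-H7 is 1.59 Å in the starting form and 1.84 Å at the top of the barrier. C6-H7 runs from 1.25 Å at the top of the barrier to 1.10 Å in the final form. On Ir7-H7 at the transition state the forecaster offered 1.80 Å, which is 0.04 Å too short. On C6-H7 at the transition state the forecaster said 1.52 Å, which is 0.27 Å too long. Then we follow H3 from N3 to O5. N3-H3 passes from 1.02 Å in the starting form to 1.21 Å at the top of the barrier. O5-H3 is 0.98 Å in the final form. The saddle-point length of O5-H3 is left out, as the method fixes it less well. At the top of the barrier the angle N3-H3-O5 comes to 166°. The hydride still bridges metal and carbon at the transition state, nearer to carbon, while the proton is on the move. We turn to the heavy atoms, the carbonyl and then the chelate. O5-C6 stands at 1.33 Å at the top of the barrier, against 1.22 Å in the starting form and 1.42 Å in the final form. At the top of the barrier Ir7-N3 stands at 2.08 Å; it is 2.14 Å in the starting form and 1.97 Å in the final form. Ir7-N1 goes from 2.14 Å through 2.10 Å at the top of the barrier to 2.02 Å.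

With the geometry on the board, we go to the energies. OrbMol v2 imitates ωB97M-V/def2-TZVPD, and a small network trained at this level on similar steps corrected its electronic energies. Zero-point energy is left out of the electronic energies, and a hydrogen moves in this step. Energies are gas-phase electronic energy, counted from the first minimum. On that scale the step carries a 21.8 kcal/mol barrier. The barrier starts from one arrangement and conformer of the partners, and a lower one is not ruled out. On the barrier the forecaster said 10.0 kcal/mol, which is 11.8 kcal/mol too low. The second minimum sits 5.8 kcal/mol above the first. On end minus start the forecaster said 3.0 kcal/mol, which is 2.8 kcal/mol too low.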